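Student: How do I read this reaction, from its two partners through to the ring it closes?

Tutor: Let us go slowly and start with the drawing. Here is the whole reaction: `Fc1ccc([C:1]#[N+:2][CH2-:8])cc1.C1CC1[C:7]#[CH:4]>>Fc1ccc([C:1]2=[N:2][CH2:8][CH:4]=[C:7]2C2CC2)cc1`. Take the left partner. C1 carries a benzene ring with a fluorine on the carbon opposite, and C1 is drawn with a triple bond to N2. N2 bears a formal positive charge and is bonded to C8, a methylene end with a formal negative charge. Now the right partner. C4 is the terminal carbon of the alkyne and carries its hydrogen, C7 is the other alkyne carbon and carries the cyclopropyl group, and the two are joined by a triple bond.

In the product, the cyclopropyl group and the fluorinated benzene ring are both still there, and a new ring stands between them. That ring has five atoms, four carbons and one nitrogen. Going round it, we meet C1, N2, C8, C4 and C7. Neither N2 nor C8 carries a formal charge there. Two bonds form, C1-C7 and C8-C4. C7-C4, drawn triple in the alkyne, is drawn double in the ring, and C1-N2 likewise goes from triple to double. As drawn, from left to right, this step is a 1,3-dipolar cycloaddition of a nitrile ylide to an alkyne.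

Two conventions come before any number. The setting, unless another is named: electronic energy, B3LYP-D3(BJ)/def2-SVP, the gas phase, with a barrier measured from the complex of the two partners. Bond orders are Wiberg bond orders in the IAO basis.

Start with the atoms that are to be joined: C1 with C7, and C8 with C4. 2% into the stretch of the path in which the bonds change, the electronic energy at B3LYP-D3(BJ)/def2-SVP in the gas phase stands at 8.8 kcal/mol above the complex of the two partners; C1-C7 is 2.71 Å long (bond order 0.06), C8-C4 is 2.82 Å long (0.06).

How high is the barrier on the way to the ring? The computed answer is a 12.5 kcal/mol barrier in electronic energy above the complex of the two partners at B3LYP-D3(BJ)/def2-SVP in the gas phase. Right beside it stands a 14.0 kcal/mol barrier in electronic energy above the complex of the two partners at ωB97M-V/def2-TZVP//B3LYP-D3(BJ)/def2-SVP in the gas phase.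

Where on the path does the transition state lie? The transition state lies at 28% of the stretch of the path in which the bonds change.

How far have the two forming bonds come at that point? The two forming bonds have made 20% of their change in bond order at the transition state, on average: by that measure (under 40% early, over 60% late) it is early; where it lies on the way, in per cent of the stretch, is another measure. The path has a single stage.

Now look again at C1-C7 and C8-C4. 97% into the stretch of the path in which the bonds change, the electronic energy at B3LYP-D3(BJ)/def2-SVP in the gas phase stands at 62.4 kcal/mol below the complex of the two partners; C1-C7 is 1.71 Å long (bond order 0.95), C8-C4 is 1.53 Å long (1.01). At 97% of that stretch the path is not yet at its end: the energy there lies 22.6 kcal/mol above the minimum at the product end of the path. The calculation finds a reaction energy that comes to -85.0 kcal/mol in electronic energy between the minima at the two ends of the path at B3LYP-D3(BJ)/def2-SVP in the gas phase.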